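`C/[N+:2]([CH2-:1])=[CH:8]\C#N.CC(C)(C)[CH:7]=[CH2:9]>>CC(C)(C)[C@@H:7]1[CH2:1][N:2](C)[C@H:8](C#N)[CH2:9]1`

`C/[N+:2]([CH2-:1])=[CH:8]\C#N.NC(=O)[CH:7]=[CH2:9]>>C[N:2]1[CH2:1][C@H:7](C(N)=O)[CH2:9][C@@H:8]1C#N`

Taken from left to right as drawn, the one reaction is a 1,3-dipolar cycloaddition of an azomethine ylide to an alkene and so is the other.

Both members hold the same molecule on the left-hand side: an azomethine ylide in which N2 carries a methyl group and a formal positive charge, C1 is a methylene end with a formal negative charge, and C8, doubly bonded to N2, bears a cyano group. The second molecule on each left-hand side is an alkene with a methylene end, C9, and a substituted carbon, C7. The right-hand side of each member is one uncharged molecule, a saturated five-membered ring with one nitrogen atom. The ring runs N2, C1, C7, C9, C8 and back to N2. Two bonds stand there that the left-hand side lacks: C8-C9 and C1-C7. C9-C7 drops to a single bond, and the double bond between N2 and C8 is a single bond on the right-hand side; the formal charges are gone. The one group that changes stands on C7: in the tert-butyl member a carbon bearing three methyl groups, in the carbamoyl member a carbonyl carbon bearing an amino group. On the left-hand side this group sits on an alkene carbon, on the right-hand side on a ring carbon, and on each side C7 is an atom whose bonds change.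

Two reaction energies within 1.0 kcal/mol of each other are too close to call; otherwise the more negative one is named as the lower; in the solvent model no structure is relaxed again: reactants and products stand as optimised in the gas phase; the reaction energies compared are electronic ones, from the single level B3LYP-D3(BJ)/def2-SVP; both reaction energies are defined alike: the difference between the separate, relaxed molecules of the two sides, with the left-hand side subtracted. The reaction energies in the gas phase are -57.8 kcal/mol (the tert-butyl member) and -59.3 kcal/mol (the carbamoyl member); the two differ by 1.5 kcal/mol, with the carbamoyl member the lower. The tert-butyl member's reaction energy in a conductor-like polarizable continuum model of toluene amounts to -55.4 kcal/mol, the carbamoyl member's to -56.2 kcal/mol: a difference of 0.8 kcal/mol, too close to call. The difference, the carbamoyl member's reaction energy less the tert-butyl member's, is itself a reaction energy: that of a formal exchange, the carbamoyl member's reaction run forwards and the tert-butyl member's run backwards. As the medium changes, the tert-butyl member's reaction energy shifts by +2.4 kcal/mol, the carbamoyl member's by +3.1 kcal/mol; that takes the difference from -1.5 kcal/mol to -0.8 kcal/mol: a change of 0.7 kcal/mol. From 354 reactions of this class 381 pairs were formed and counted: a reaction energy shifts by 2.3 kcal/mol in the median, a difference by 0.3 kcal/mol (sizes only); eight in ten differences change by 0.5 kcal/mol at most; ranking is possible in the gas phase for 298 pairs: in the conductor-like model of toluene the ranking comes out the same in 288, opposite in none, too close to call in 10; this pair was itself counted. Given a further pair from this class, the difference in the gas phase is kept as the estimate in the conductor-like model of toluene, with 0.5 kcal/mol either way covering eight cases out of ten; of the 298 ranked pairs the ranking survives in 288; one reaction energy alone shifts by 2.3 kcal/mol in the median, at least double the 0.3 kcal/mol of a difference; what is measured is the change of medium, not the error of the continuum model. Carried over unchanged, this pair's difference would be off by 0.7 kcal/mol, outside the 0.5 kcal/mol allowed; in the gas phase the lower reaction energy belongs to the carbamoyl member; in the conductor-like model of toluene the call is too close.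

How often such an estimate holds was counted on some computed cases of the class; for further cases it may hold less often.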